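Which bonds have to be made and broken in `[CH:6]#[N+:7][O-:5].CC(C)N(C)[C:9]#[N:1]>>CC(C)N(C)[c:9]1[o:5][n:7][cH:6][n:1]1`? Two bonds have to be made: C6-N1 joins the carbon of the first molecule to the nitrogen of the second, and O5-C9 joins the oxygen of the first molecule to the carbon of the second. No bond has to be broken outright: the atoms that are linked on the left stay linked on the right.

As drawn, from left to right, this step is a 1,3-dipolar cycloaddition of a nitrile oxide to a nitrile.

What are the two molecules? The first, `[CH:6]#[N+:7][O-:5]`, is the nitrile oxide, a chain of three atoms running C6, N7, O5. C6-N7 is drawn as a triple bond, N7 carries the formal positive charge and O5 the formal negative charge. The second, `CC(C)N(C)[C:9]#[N:1]`, is the nitrile, with C9 and N1 joined by a triple bond.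

What do the reacting atoms bear? C6 bears one hydrogen and no other group. O5 and N1 are the open ends of their molecules and bear nothing at all. C9 is bonded to an amino nitrogen, and that nitrogen carries a methyl group and an isopropyl group. This amino group is the one substituent beside hydrogen on any of the reacting atoms, and it stands directly on the carbon that receives O5.

What does the product look like? In `CC(C)N(C)[c:9]1[n:1][cH:6][n:7][o:5]1` the atoms run round a ring of five as drawn: O5, N7, C6, N1, C9, and back to O5. The hydrogen stays on C6 and the amino group stays on C9. N1 now stands between C6 and C9, and O5 stands between N7 and C9. C6-N7 and N1-C9, triple bonds on the left, are ring bonds on the right, and N7-O5 links the same two atoms on both sides. The formal charges on N7 and O5 are gone from the drawing.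

Where, on the path from the two partners to this ring, does the saddle point lie, and where does this step stand among its like?

A bond's progress is the share made of its change in Wiberg bond order from end to end of the path; the energies, electronic, in the gas phase, at B3LYP-D3(BJ)/def2-SVP, count from the complex of the two partners. This step's barrier is 17.7 kcal/mol and its reaction energy -55.7 kcal/mol. The saddle point has C6-N1 at 1.99 Å (bond order 0.34) and O5-C9 at 2.52 Å (bond order 0.15).

At the saddle point the two forming bonds have come 20% of their way on the mean; its class, 59 steps computed alike, has a median of 21%, with eight of ten from 19% to 23%: this step lies at the lower edge of that span, within a point of its end. These steps split at their median reaction energy, -52.5 kcal/mol: the more downhill half has its saddle points at a median of 20%, the other half at 22%: in this class the bonds have come less far at the saddle points of the more downhill steps; this step is of the more downhill half. Beside two other classes computed alike, from the most downhill on, each with its median reaction energy and the median of how far the bonds have come at its saddle points: this step's own class, 59 steps: -52.5 kcal/mol, 21%; 62 steps of the kind a 1,3-dipolar cycloaddition of a nitrone to an imine: -12.4 kcal/mol, 44%; 307 steps of the kind a loss of carbon monoxide from a furan-2,3-dione to an alpha-oxoketene: +19.0 kcal/mol, 68%. On a next step of this step's class allow for 2 points to either side of the class's median: eight of ten or more of its steps lie within that; less far the more downhill that next step is.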